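How far has the new ring bond come when this open chain crosses its saddle point?

Start from the drawing: `O=[C:3]=[CH:2]/[CH:8]=[CH:7]\[CH:9]=[CH:1]\C1OCCO1>>O=[C:3]1[CH:2]=[CH:8][CH:7]=[CH:9][C@H:1]1C1OCCO1`.

The step drawn here, read from left to right, is a six-electron ring closure of a dienylketene to a cyclohexa-2,4-dienone.

Read the left side with me. C3 carries the oxygen and has a double bond to C2. From C2 the chain runs on through C8, C7 and C9 to C1, with double bonds at C8-C7 and C9-C1. The substituent at the end of the chain is a five-membered ring holding two oxygen atoms. It stands on C1, the atom that has to meet C3.

What has to change? One bond forms: C3-C1 closes the ring, and the product ring has six members. Nothing breaks. The rest is a shift of bond order around the chain: C2-C8 rises to a double bond, C7-C9 rises to a double bond, C3-C2 drops to a single bond, C8-C7 drops to a single bond, and C9-C1 drops to a single bond. On the right, C3 is the ketone carbon of the ring, and C1 holds its hydrogen, the oxygen ring, C3 and C9.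

So what is open? How close do C3 and C1 stand at the transition state? How far has each bond moved there? What charge do the two ends carry? And how high is the climb?

Take the distance. The optimised structure shows a C3-C1 distance of 2.23 Å at the transition state, set against a C3-C1 distance of 1.53 Å at the product end of the path.

For the movement of the bonds you need a scale: the bond orders are of Wiberg's kind, in the IAO basis and the charges are IAO charges, at B3LYP-D3(BJ)/def2-SVP. C3-C1 stands at 26% of its change in bond order at the transition state, with a C3-C1 bond order of 0.27. For the two bonds headed for double character, the saddle point has a C2-C8 bond order of 1.28 and a C7-C9 bond order of 1.27. The three bonds headed for single character carry a C3-C2 bond order of 1.46, a C8-C7 bond order of 1.56 and a C9-C1 bond order of 1.56.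

Where does that put the crossing between reactant and product? The saddle point is early, and the path runs in one stage.

What about the two ends that meet? For C3 the calculation has a charge of 0.44 e on C3 at the reactant end of the path, then a charge of 0.39 e on C3 at the transition state. For C1 it has a charge of -0.16 e on C1 at the reactant end of the path, then a charge of -0.19 e on C1 at the transition state.

Now the height. Barriers are counted from the minimum at the reactant end of the path; unless something else is named they are given in free energy (harmonic, 1 M), in the gas phase, at PBE0-D3(BJ)/def2-SVP//B3LYP-D3(BJ)/def2-SVP. For this closure you get a barrier in free energy (harmonic, 1 M) above the minimum at the reactant end of the path at PBE0-D3(BJ)/def2-SVP//B3LYP-D3(BJ)/def2-SVP in the gas phase that comes to 6.7 kcal/mol.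

And where does the step end? It closes with a reaction energy in free energy (harmonic, 1 M) between the minima at the two ends of the path at PBE0-D3(BJ)/def2-SVP//B3LYP-D3(BJ)/def2-SVP in the gas phase that comes to -29.4 kcal/mol.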